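Here is the step you are looking at today: `Brc1ccc([C:4]#[N+:7][CH-:8][C:2](C2CC2)=[O:5])cc1>>Brc1ccc(-[c:4]2[o:5][c:2](C3CC3)[cH:8][n:7]2)cc1`. Which bonds have to be made, and which broken? One bond forms, C4-O5, and no bond breaks. Now read the two sides atom by atom. On the left, C4 carries the bromophenyl ring and has a triple bond to N7, which bears the formal plus charge. N7 is joined to C8, which bears the formal minus charge, and C8 is joined to the carbonyl carbon C2, which holds O5 and the cyclopropyl group. On the right, the chain has closed: a five-membered ring runs through O5, C2, C8, N7 and C4. C2-O5 drops to a single bond in that ring, and C8-C2 rises to a double bond. C4-N7 is a triple bond on the left and a ring bond on the right.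

The step drawn here, read from left to right, is a ring closure of a C-acyl nitrile ylide to an oxazole.

Two questions are open. How high is the barrier on the way to that ring, and how far does the number differ from one level of theory to the next? The saddle point and the minima on both sides were optimised at B3LYP-D3(BJ)/def2-SVP, and every other level here is a single point on those geometries. What follows is electronic energy at B3LYP-D3(BJ)/def2-SVP in the gas phase, with each barrier counted from the reactant at its lowest located minimum, wherever nothing else is named. The calculation finds a 1.0 kcal/mol barrier in electronic energy above the reactant at its lowest located minimum at B3LYP-D3(BJ)/def2-SVP in the gas phase for this step. The whole step comes to a reaction energy of -39.1 kcal/mol in electronic energy between the reactant and the product, each at its lowest located minimum at B3LYP-D3(BJ)/def2-SVP in the gas phase.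

Now keep those geometries and take M06-2X/6-31G(d). What does the barrier come to? This single point gives a 1.6 kcal/mol barrier in electronic energy above the reactant at its lowest located minimum at M06-2X/6-31G(d)//B3LYP-D3(BJ)/def2-SVP in the gas phase. For the whole step it has a reaction energy of -48.4 kcal/mol in electronic energy between the reactant and the product, each at its lowest located minimum at M06-2X/6-31G(d)//B3LYP-D3(BJ)/def2-SVP in the gas phase. In electronic energy in the gas phase, the change from B3LYP-D3(BJ)/def2-SVP to M06-2X/6-31G(d)//B3LYP-D3(BJ)/def2-SVP moves the barrier, counted from the reactant at its lowest located minimum, by 0.6 kcal/mol: the two values count as about the same.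

Next take M06-2X/def2-TZVP, a change of basis set alone. What do you read for the barrier now? You get a 2.2 kcal/mol barrier in electronic energy above the reactant at its lowest located minimum at M06-2X/def2-TZVP//B3LYP-D3(BJ)/def2-SVP in the gas phase. The whole step stands at a reaction energy of -44.4 kcal/mol in electronic energy between the reactant and the product, each at its lowest located minimum at M06-2X/def2-TZVP//B3LYP-D3(BJ)/def2-SVP in the gas phase. In electronic energy in the gas phase, the change from B3LYP-D3(BJ)/def2-SVP to M06-2X/def2-TZVP//B3LYP-D3(BJ)/def2-SVP raises the barrier, counted from the reactant at its lowest located minimum, by 1.2 kcal/mol.

Last comes one more single point on the same geometries. And the barrier here? This single point gives a 1.3 kcal/mol barrier in electronic energy above the reactant at its lowest located minimum at ωB97X-D/def2-SVP//B3LYP-D3(BJ)/def2-SVP in the gas phase. For the whole step you find a reaction energy of -46.4 kcal/mol in electronic energy between the reactant and the product, each at its lowest located minimum at ωB97X-D/def2-SVP//B3LYP-D3(BJ)/def2-SVP in the gas phase. In electronic energy in the gas phase, the change from B3LYP-D3(BJ)/def2-SVP to ωB97X-D/def2-SVP//B3LYP-D3(BJ)/def2-SVP moves the barrier, counted from the reactant at its lowest located minimum, by 0.3 kcal/mol: the two values count as about the same.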